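Picture a forecaster who has the drawn structures in front of it and knows which bonds change. It has seen no energy, no length and no bond order from the calculation. You have the same drawing in front of you: `[CH2:2]=[O+:3][O-:5].C[C:9](c1ccccc1)=[CH2:6]>>C[C@:9]1(c2ccccc2)[O:5][O:3][CH2:2][CH2:6]1`. As drawn, from left to right, this step is a 1,3-dipolar cycloaddition of a carbonyl oxide to an alkene. Partner A is `[CH2:2]=[O+:3][O-:5]`, which bears C2, O3 and O5, and partner B is `[CH2:6]=[C:9](C)c1ccccc1`, which bears C6 and C9. The two forming bonds are C2-C6 and O5-C9. The product as drawn holds a five-membered ring.

What can you reason out from that alone? The forecaster reasoned that C2 would be the electron-poor end of the dipole and that O5 would be its negative end. It expected C6 to be the electron-rich end of the alkene. The forecaster thought that positive charge would collect at C9, next to the phenyl ring and the methyl group. It concluded that C2 would reach for C6 and that C2-C6 would be partly formed at the saddle point. The forecaster expected O5-C9 to be still very long there. It judged that a carbonyl oxide would be a very reactive dipole. It reasoned that a barrier counted from the complex would carry an extra free-energy cost for tightening the pair. The forecaster concluded that the transition state would be early.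

Now open the calculation. The path crosses a saddle point with a single imaginary frequency of 151i cm-1. How far apart are the reacting ends? The optimised structure has a C2-C6 distance of 2.45 Å at the transition state. The forecast of 2.15 Å for C2-C6 was 0.30 Å too short. At the oxygen end, the structure shows an O5-C9 distance of 2.66 Å. The forecast of 2.70 Å for O5-C9 was 0.04 Å too long, which counts as a hit. For scale, the ring carries a C2-C6 distance of 1.53 Å at the product end of the path and an O5-C9 distance of 1.44 Å.

How far have these bonds come? By bond order is meant the Wiberg bond order in the IAO basis, by charge the IAO charge, at B3LYP-D3(BJ)/def2-SVP. The computed saddle point carries a C2-C6 bond order of 0.19 at the transition state and an O5-C9 bond order of 0.11. Inside the partners you find a C2-O3 bond order of 1.46 and a C6-C9 bond order of 1.69. Put on a scale from one end of the path to the other, C2-C6 has made 18% of its change in bond order, and O5-C9 has made 11% of its change in bond order. On average the two forming bonds stand at 15% of their change in bond order. Where does that put the saddle point on the path? The blind forecast that the transition state would be early holds: the transition state is early.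

Now the energies. The level is ωB97X-D/def2-TZVP//B3LYP-D3(BJ)/def2-SVP in the gas phase and the energies are given in free energy (harmonic, 1 M), unless something else is named; a barrier is counted from the complex of the two partners. What does it cost to bring each partner into its saddle-point shape? The electronic distortion energy of partner A at B3LYP-D3(BJ)/def2-SVP in the gas phase, 2.5 kcal/mol, and that of partner B, 2.4 kcal/mol, are about the same. Against that cost stands an electronic interaction energy of -12.2 kcal/mol between the two distorted partners at the transition state at B3LYP-D3(BJ)/def2-SVP in the gas phase. Among the frontier orbitals of the partners, the gap from the HOMO of partner A to the LUMO of partner B at B3LYP-D3(BJ)/def2-SVP, 5.8 eV, is larger than the gap from the HOMO of partner B to the LUMO of partner A at B3LYP-D3(BJ)/def2-SVP, 3.7 eV. For the step as a whole, the calculation assigns a reaction energy in free energy (harmonic, 1 M) between the minima at the two ends of the path at ωB97X-D/def2-TZVP//B3LYP-D3(BJ)/def2-SVP in the gas phase that comes to -54.2 kcal/mol.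

And how high is the climb to the saddle point? In the calculation the step crosses a 5.6 kcal/mol barrier in free energy (harmonic, 1 M) above the complex of the two partners at ωB97X-D/def2-TZVP//B3LYP-D3(BJ)/def2-SVP in the gas phase. The blind forecast of 9.0 kcal/mol for the barrier in free energy (harmonic, 1 M) above the complex of the two partners at ωB97X-D/def2-TZVP//B3LYP-D3(BJ)/def2-SVP in the gas phase was 3.4 kcal/mol too high.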